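`FC(c1cc[c:3](cc1)[C@H:6]1[N:2]([C@@H](CCC(C)(C)C)CCC(F)(F)F)[CH2:10][CH2:8][C:1]([F:9])([F:4])[C@@H:7]1[CH2:5]C(O)=O)(F)F`

This molecule holds a saturated nitrogen ring and a benzene ring, joined through the bond C6-C3. `FC(c1cc[c:3](cc1)[C@H:6]1[N:2]([C@@H](CCC(C)(C)C)CCC(F)(F)F)[CH2:10][CH2:8][C:1]([F:9])([F:4])[C@@H:7]1[CH2:5]C(O)=O)(F)F` The moving part is the nitrogen ring itself, C10-C8-C1-C7-C6-N2, and every atom of it takes part. No bond forms or breaks: this is a piperidine ring leaving its chair. Around that ring, N2 carries a branched alkyl chain, C6 carries the benzene ring with its trifluoromethyl group, C7 carries the acetic acid arm through C5, and C1 carries F4 and F9. Both geometries and energies rest on OrbMol v2, a neural network potential. F9 on C1 is axial, F4 on C1 is equatorial, C5 on C7 is axial and C3 on C6 is axial in the starting chair. The path starts from this chair, which need not be the lower one.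

The forecaster began from a plain ring of this type and pictured a passage through a flattened region on the way to a twist-boat. The forecaster reasoned that flattening around N2 and C6 pushed the aryl group toward the branched chain on nitrogen, while the soft torsions at nitrogen paid back part of that cost. The forecaster saw the acid arm and the aryl group pointing apart at the start, then saw their dihedral closing during the motion, which added some crowding, though the arm could rotate away. The forecaster counted the fluorines at C1 as small, but noted that they added polar gauche contacts. The forecaster also judged that the axial groups already loaded the starting chair with strain, which cut the climb from the minimum. Any contact of the acid with nitrogen or fluorine seemed to the forecaster to matter little. On balance, the forecaster decided that starting strain and soft nitrogen outweighed the crowding, and settled on a barrier a little below that of the parent ring.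

Here is what the calculation gave. Barriers start from the starting minimum, as gas-phase electronic energy, save where noted. The ring faces a 4.2 kcal/mol barrier in electronic energy and a barrier of 5.1 kcal/mol in free energy at 298 K, low modes treated after Grimme. The barrier rests on a single initial conformer. For the barrier in electronic energy the forecast stood at 8.8 kcal/mol, 4.6 kcal/mol too high. The ring begins as a chair and finishes as a boat-like form. The angle sum at N2 goes from about 360° in the chair to 350° at the top of the barrier and to about 345° in the boat-like form. The ring's puckering amplitude is 0.49 Å in the chair, 0.49 Å at the top of the barrier and 0.69 Å in the boat-like form. The potential was fitted to ωB97M-V/def2-TZVPD. The end lies at -0.1 kcal/mol in electronic energy against the start, which counts as level. In free energy at 298 K the end lies at 0.7 kcal/mol against the start. Other ways out of this chair, and the other chair, were not computed.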